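How far does the barrier of this step differ from one level of theory to another?

Let us start with the drawing, since the step has to be clear before any level is named: `C/[CH:5]=[N:2]\[C:6](N)(O)[OH:4]>>C[CH:5](/[N:2]=[C:6](\N)O)[OH:4]`. On the left, C5 carries a methyl group and a hydrogen and is double-bonded to N2. N2 is joined to C6, and C6 carries an amino group and two hydroxyl groups, one of which holds O4. On the right, O4 stands on C5, while C6 still has its amino group and its other hydroxyl group.

Now read what has to change. C5-O4 forms and C6-O4 breaks. C5-N2 drops to a single bond, and C6-N2 rises to a double bond. The hydroxyl oxygen O4 has moved from one carbon to the other across N2. At the saddle point, the reacting atoms C5, N2, C6 and O4 form a ring of four atoms.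

The saddle point and the minima on both sides were optimised at B3LYP-D3(BJ)/def2-SVP, and every other level is a single point on those geometries. So we can put two questions to each of the other levels. Which way does it shift the barrier, and by how much?

We need one convention for the energies: unless something else is named, an energy here is an electronic energy at B3LYP-D3(BJ)/def2-SVP in the gas phase, and a barrier is counted from the minimum at the reactant end of the path.

Begin with the level that shares its basis set with the geometry's own level. Going from B3LYP-D3(BJ)/def2-SVP to B3LYP/def2-SVP//B3LYP-D3(BJ)/def2-SVP, in electronic energy in the gas phase, moves the barrier, counted from the minimum at the reactant end of the path, by 0.7 kcal/mol, which counts as about the same. Next comes a different functional paired with a different basis set. Going from B3LYP-D3(BJ)/def2-SVP to M06-2X/def2-TZVP//B3LYP-D3(BJ)/def2-SVP, in electronic energy in the gas phase, raises the barrier, counted from the minimum at the reactant end of the path, by 6.4 kcal/mol. The last level pairs a third functional with that same new basis set. Going from B3LYP-D3(BJ)/def2-SVP to ωB97M-V/def2-TZVP//B3LYP-D3(BJ)/def2-SVP, in electronic energy in the gas phase, raises the barrier, counted from the minimum at the reactant end of the path, by 2.6 kcal/mol.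

How high is the barrier itself at each level? With the saddle point and the minima on both sides kept as optimised at B3LYP-D3(BJ)/def2-SVP, the barrier in electronic energy above the minimum at the reactant end of the path in the gas phase comes to 57.3 kcal/mol at B3LYP-D3(BJ)/def2-SVP, 58.0 kcal/mol at B3LYP/def2-SVP, 63.8 kcal/mol at M06-2X/def2-TZVP and 60.0 kcal/mol at ωB97M-V/def2-TZVP.

Now look at the other end of the path. How do the two minima compare at each of these levels? The calculation gives a -7.7 kcal/mol reaction energy in electronic energy between the minima at the two ends of the path at B3LYP-D3(BJ)/def2-SVP in the gas phase, and next comes a -7.8 kcal/mol reaction energy in electronic energy between the minima at the two ends of the path at B3LYP/def2-SVP//B3LYP-D3(BJ)/def2-SVP in the gas phase. The remaining two are a -7.2 kcal/mol reaction energy in electronic energy between the minima at the two ends of the path at M06-2X/def2-TZVP//B3LYP-D3(BJ)/def2-SVP in the gas phase and a -6.3 kcal/mol reaction energy in electronic energy between the minima at the two ends of the path at ωB97M-V/def2-TZVP//B3LYP-D3(BJ)/def2-SVP in the gas phase.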